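The forecaster could see the structures, the bonds that change, the level and the medium, and it could see no number from the calculation. As a synthetic chemist, I start with the drawing: `O(c1cc(cnc1)-c1n[n:3](C(C)C)[cH:5][c:2]1-c1nc(NC[C@H](C)O)ncc1)C.[CH3:6]>>c1nc(nc([C:2]2[C@@H:5]([N:3](N=C2c2cncc(c2)OC)C(C)C)[CH3:6])c1)NC[C@@H](O)C`. The drawing shows an attack of a small carbon radical on a ring carbon of a five-membered aromatic ring.

Look at the ring. C5 carries a hydrogen and sits between N3 and C2, N3 carries the isopropyl group, and C2 carries the pyrimidine ring. C6 of the methyl radical forms a new bond to C5. In the product, C5 carries the methyl group and its hydrogen, and C2 is drawn as the radical centre. C5-C2 and N3-C5 are drawn as single bonds there.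

The forecaster expected two effects to oppose each other. It reasoned that addition would cost the ring its aromatic character. It judged the ring only moderately aromatic, though. The forecaster expected the radical at C2 to be very well stabilised because it could spread into the attached pyrimidine ring and the neighbouring carbon-nitrogen double bond. The forecaster thought polar help should be small with a nearly neutral methyl radical. It also reasoned that the pyrimidine ring would polarise C5-C2 in favour of attack at C5. The forecaster expected a barrier below that for addition to benzene and similar to or slightly below that for a simple alkene. It reasoned that electronic energy with no zero-point or entropy terms would keep the value down.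

The forecaster argued that the transition state would be early with a long forming bond. It pictured C5 only slightly pyramidalised there. It reasoned that the favourable driving force would push C5-C6 slightly longer.

Now for the energies. Barriers count from the separate molecules, in gas-phase electronic energy. The source of energies and coordinates is OrbMol v2, which is a neural network potential.

For the methyl radical meeting C5, the calculation shows a barrier of 6.0 kcal/mol. The blind guess of 6.5 kcal/mol for the barrier ended up 0.5 kcal/mol too high. The path was followed from a single initial conformer.

The step as drawn carries a reaction energy of -22.4 kcal/mol, between the isolated, relaxed molecules of the two sides.

Next come the ring bonds at C5, with the three pictures set side by side. The bond toward the radical centre shows C5-C2 at 1.38 Å at the start of the path, a C5-C2 distance of 1.41 Å at the saddle and a C5-C2 distance of 1.50 Å at the product end. The bond toward the nitrogen shows N3-C5 at 1.34 Å at the reactant end, an N3-C5 distance of 1.36 Å in the transition structure and an N3-C5 distance of 1.46 Å at the product end of the path.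

That leaves the new bond to the methyl carbon, with C5-C6 measuring 1.53 Å at the end of the path and a C5-C6 distance of 2.20 Å at the saddle point. The guess of 2.31 Å for C5-C6 was 0.11 Å too long. The potential was trained to match ωB97M-V in def2-TZVPD. The energy of the separated reactants was raised by four tenths of a kcal/mol, to match DFT on like steps.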